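Which ring of atoms carries the bond changes in `C[N:3]=[C:1]=N.C[CH:4]=O>>[H]/N=[C:1](/[NH:3]C)[C:4](C)=O`? At the saddle point the reacting atoms C1, N3, H4 and C4 form a ring of four atoms.

A carbon-carbon bond forms, a hydrogen-nitrogen bond forms, a carbon-hydrogen bond breaks and a carbon-nitrogen double bond becomes a single bond: this pattern the step shares with the other members of its class, steps that start from two molecules, all from a public data set, all recomputed at one level. For the class it counts which bonds change and which of them share an atom, nothing else in the molecules; no member has more than 10 non-hydrogen atoms.

Which molecule brings which atoms? `C[N:3]=[C:1]=N` is a carbodiimide. C1, the carbon between the two nitrogens, is doubly bonded to each of them. N3 bears a methyl group, and the other nitrogen bears a hydrogen. `C[CH:4]=O` is acetaldehyde. Its carbonyl carbon C4 bears a methyl group, the oxygen and the hydrogen H4.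

Which bonds change between these atoms? C1-C4 forms, joining the carbon of one molecule to the carbon of the other. C4-H4 breaks and N3-H4 forms, which places H4 on N3. N3-C1 drops to a single bond.

What is new in the product? C1 now bears the carbonyl carbon C4, N3 through a single bond, and the nitrogen that keeps its hydrogen through a double bond. N3 now bears the methyl group and the former H4. C4 is now a ketone carbon, with its methyl group and oxygen.

B3LYP-D3(BJ)/def2-SVP, gas phase, for energies, geometries and harmonic frequencies alike; in this class two molecules meet at the saddle point, and both barriers count from the separated molecules. To the electronic barrier is added the change in zero-point energy, the energy that a molecule's vibrations keep even at absolute zero. This step's barrier goes from 64.7 kcal/mol in electronic energy to 62.3 kcal/mol with zero-point energy: by -2.4 kcal/mol. In the 75 steps counted for this class the median correction is -1.8 kcal/mol, four in five from -2.5 kcal/mol to -0.5 kcal/mol; this step's correction lies inside that range. To estimate a further step of this class, take 1.8 kcal/mol off its electronic barrier and expect to be within 1.3 kcal/mol, as for at least four in five counted steps. Here: 64.7 kcal/mol less 1.8 kcal/mol leaves 62.9 kcal/mol, against 62.3 kcal/mol computed: 0.6 kcal/mol apart, inside the margin.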